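`C[C:7](Cl)=[C:8]=O.CC(C)[CH:4]=[O:5]>>CC(C)[C@H:4]1[C@@:7](C)(Cl)[C:8](=O)[O:5]1`

`CC[C:7](C)=[C:8]=O.CC(C)[CH:4]=[O:5]>>CC[C@:7]1(C)[C:8](=O)[O:5][C@@H:4]1C(C)C`

The two reactions drawn here belong to one class: read from left to right, each is a [2+2] cycloaddition of a ketene with a carbonyl compound to a beta-lactone.

The aldehyde is the same in both reactions, `CC(C)[CH:4]=[O:5]`: its carbonyl carbon C4 carries a hydrogen and an isopropyl group, and O5 is its oxygen. The working part of the ketene is the same too: C7 is double-bonded to C8, C8 is double-bonded to its oxygen, and C7 carries a methyl group. Two bonds form in both members, C7-C4 and C8-O5. C7-C8 drops to a single bond, and C4-O5 drops to a single bond. Nothing is cut off: every atom of both partners ends up in the product.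

The one group that changes is the second substituent on C7. The chloro member has a chlorine atom there, in `C[C:7](Cl)=[C:8]=O`; the ethyl member has an ethyl group there, in `CC[C:7](C)=[C:8]=O`. This group sits directly on a reacting atom, the ketene carbon that takes on the new bond to C4.

Each product holds a four-membered ring. Going round it, the atoms are C4, O5, C8 and C7. C8 keeps its oxygen as a carbonyl outside the ring, and C4 and C7 are stereocentres in the products as drawn.

Each structure is the one optimised at B3LYP-D3(BJ)/def2-SVP, whatever the level of its energy; for either member a barrier is the height above the separated molecules; electronic energy and the gas phase apply to every barrier here; at 1.0 kcal/mol or less a gap counts as too close to call.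

The chloro member's barrier stands at 16.3 kcal/mol and the ethyl member's at 21.9 kcal/mol at B3LYP-D3(BJ)/def2-SVP: the chloro member has the lower barrier, by 5.6 kcal/mol.

The chloro member comes to a barrier of 20.0 kcal/mol at ωB97M-V/def2-TZVP, the ethyl member to one of 25.1 kcal/mol; between the two lies a gap of 5.1 kcal/mol, the chloro member being the lower.

The change from B3LYP-D3(BJ)/def2-SVP to ωB97M-V/def2-TZVP moves the chloro member's barrier by +3.7 kcal/mol and the ethyl member's by +3.2 kcal/mol; with its sign, as the ethyl member's barrier less the chloro member's, the gap reads +5.6 kcal/mol and then +5.1 kcal/mol: a move of 0.5 kcal/mol.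

With 461 pairs of 357 reactions of this class counted, the sizes of the moves have these medians: 4.7 kcal/mol for a barrier, 0.7 kcal/mol for a gap; for eight of ten gaps the move is 1.5 kcal/mol or less; among the 338 pairs with a called gap at B3LYP-D3(BJ)/def2-SVP the order is the same at ωB97M-V/def2-TZVP for 306, the other way round for 4 and too close to call for 28; this pair is among those counted.

For a further pair of this class, the estimate of the gap at ωB97M-V/def2-TZVP is the gap at B3LYP-D3(BJ)/def2-SVP, to within 1.5 kcal/mol in eight cases of ten; against a gap's 0.7 kcal/mol, a barrier's own median move is 4.7 kcal/mol: twice as much or more; these numbers leave aside how near either level comes to the truth.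

For this pair the gap's move is 0.5 kcal/mol: within the 1.5 kcal/mol that covers eight cases of ten; the pair's order holds: the chloro member has the lower barrier at B3LYP-D3(BJ)/def2-SVP and at ωB97M-V/def2-TZVP.

How often such an estimate holds was counted on some computed cases of the class; for further cases it may hold less often.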